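`CC(C)(C)[N:7](C)[O:8][CH:5](C)O` is the starting structure of the first reaction, and `C[C:10](OC[CH:1]=[CH2:4])([OH:13])[C:11](N)=O` is the starting structure of the second. Each is one neutral open-chain molecule with no ring in the drawing and no formal charge on any atom, and each holds a carbon that bears two oxygens.

The first structure is built around a chain of three heavy atoms: nitrogen, oxygen, carbon. The nitrogen N7 carries a tert-butyl group, a methyl group and the oxygen O8, all by single bonds. O8 links N7 to C5. C5 in turn bears four different partners: O8, a hydroxyl group, a methyl group and one hydrogen. The whole molecule holds single bonds alone, with no carbonyl group and no carbon-carbon double bond anywhere.

Its hydrogens can be counted off the drawing: nine on the tert-butyl group, three on the methyl group at N7, three on the methyl group at C5, one on C5 itself and one on the hydroxyl oxygen. That makes seventeen bonds to hydrogen, and sixteen of them start from carbon.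

The second structure has its centre at C10. That carbon carries four groups: a methyl group, the hydroxyl oxygen O13 with its hydrogen H13, an allyloxy oxygen, and C11, the carbonyl carbon of a primary amide. The allyl chain runs from the ether oxygen through a methylene carbon to C1, and C1 is joined by the drawn double bond to the terminal carbon C4. The molecule thus has two double bonds, the amide carbonyl and the alkene between C1 and C4.

Its hydrogens stand on three kinds of atom: three on the methyl group, two on the methylene carbon, one on C1, two on C4, two on the amide nitrogen and the single H13 on O13. That makes eleven bonds to hydrogen, and one of them, O13-H13, starts from oxygen.

The first reaction ends at `CC(C)(C)[N+:7](C)([O-:8])[CH:5](C)O`. Two bonds change on the way: C5-N7 forms and C5-O8 breaks. The carbon C5 leaves O8 and settles on N7, taking its hydroxyl group, its methyl group and its hydrogen along. The nitrogen-oxygen bond itself stands on both sides of the arrow. N7 now has four partners, the tert-butyl group, the methyl group, O8 and C5, and the drawing gives it a formal plus charge. O8 is left with one bond and a formal minus charge. What is there at the end that was absent at the start is an amine oxide, with a carbon-nitrogen bond at C5 and a pair of opposite formal charges on neighbouring atoms. The molecule as a whole stays neutral. No hydrogen changes its place: all seventeen bonds to hydrogen are drawn again in the product.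

The second reaction ends at `C[C:10](OC[CH:1]([C:11](N)=O)[CH3:4])=[O:13]`. This is an acetate ester with an amide further along its chain. Take the hydrogen: O13-H13 breaks and C4-H13 forms, and the terminal carbon C4 ends as a methyl group. Take the amide carbon: C10-C11 breaks and C1-C11 forms, and the primary amide now hangs on C1. Between them, C10-O13 rises to a double bond, giving the ester carbonyl at C10, and C1-C4 drops to a single bond.

The ether oxygen and the methylene carbon stay where they were, and the methyl group on C10 stays too. C1 ends with four partners: the methylene carbon, C4, C11 and its one hydrogen. The amide group keeps its nitrogen and that nitrogen's two hydrogens. At the transition state the reacting atoms H13, O13, C10, C11, C1 and C4 form a ring of six atoms. The product has no hydroxyl group and no alkene, and it carries no formal charge. The count stays at eleven bonds to hydrogen, with one carbon-hydrogen bond in the place of the one to oxygen.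

Side by side, the two reactions share their outline. Each turns one molecule into one isomer of it, with nothing lost and nothing added, and in each a bond to an oxygen is given up. In each a carbon moves from one atom to another: in the first reaction a carbon passes from oxygen to nitrogen, in the second an amide carbon passes from one carbon to another.

The drawings also part in plain ways. The groups they carry differ: a tert-butyl group and an amine nitrogen on one side, an amide and an allyl chain on the other. The first reaction ends with two formal charges and the second ends with none. The first reaction touches a nitrogen, an oxygen and a carbon. In the second reaction six atoms take part, and a double bond between carbons gives way to one between C10 and O13. For the atoms at the changing bonds, in the second reaction a hydrogen is among the atoms whose bonds form or break, in the first reaction none is; both start from one molecule and end as one; the two are paired because their electronic barriers lie within 5.0 kcal/mol, their heavy atoms within three, they share no molecule and are not of one class.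

The level is ωB97M-V/def2-TZVP on geometries from B3LYP-D3(BJ)/def2-SVP in the gas phase throughout; each barrier is counted from the minimum at the reactant end of the path. Temperature 298.15 K; zero-point and thermal terms from a frequency calculation at B3LYP-D3(BJ)/def2-SVP.

The barrier of the first reaction, kind by kind, in kcal/mol: 71.1 (electronic energy), 69.3 (with zero-point energy), 69.2 (enthalpy), 69.8 (free energy, harmonic, 1 atm), 69.6 (free energy, low modes after Grimme, 1 M).

From electronic energy to free energy, the second reaction's barrier in kcal/mol reads 71.0 (electronic energy), 67.1 (zero-point energy added), 66.5 (enthalpy), 68.5 (free energy, harmonic, 1 atm), 67.9 (free energy, low modes after Grimme, 1 M).

A move of the standard state from 1 atm to 1 M changes neither free-energy barrier: one species goes in and one saddle point comes out in each reaction. The low modes' treatment after Grimme moves the first reaction's barrier by -0.2 and the second's by -0.6 kcal/mol in the last step, apart from the standard state.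

The two barriers, within 1.0 kcal/mol of each other in electronic energy, lie 1.7 kcal/mol apart in free energy (low modes after Grimme, 1 M), the first reaction's the higher. Step by step, the first reaction's barrier less the second's changes by +2.1 with zero-point energy, by +0.5 on the way to enthalpy, by -1.4 on the way to free energy and by +0.4 kcal/mol in the last step: together +1.6 kcal/mol, from +0.1 kcal/mol in electronic energy to +1.7 kcal/mol in free energy (low modes after Grimme, 1 M); a plus raises the first reaction's barrier against the second's. Of the four steps zero-point energy moves the gap most; among pairs of this kind (a hydrogen at the changing bonds in one reaction alone; both from one molecule to one) drawn as this one is, computed alike, in which one step leads at all, it is that step in 74 of every 100; the parts of zero-point energy and of the step to free energy have opposite signs. Zero-point energy shifts the second reaction's barrier by -3.9 and the first reaction's by -1.8 kcal/mol; 2.1 kcal/mol lies between the two steps, and the lower one is the second reaction's.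

O13-H13 is the hydroxyl bond on C10 of the second reaction's starting structure, on the carbon that also bears the methyl group, the allyloxy oxygen and C11. Above 2,500 cm-1 the first reaction has seventeen modes in the reactant and seventeen at the saddle point, the second eleven and ten; in both the first count equals the number of bonds to hydrogen atoms; in the second reaction one bond to hydrogen breaks, O13-H13, and one such mode is missing at the saddle point; in the first reaction none breaks and none is missing.

Both starting structures carry their hydrogens on carbon and on oxygen, and the second also on the amide nitrogen. Of the two zero-point steps the modes above 2,500 cm-1 give +0.2 in the first reaction and -5.2 kcal/mol in the second, 5.4 kcal/mol apart, the lower in the second reaction; all other modes together give -2.0 in the first and +1.3 kcal/mol in the second.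

The pair here sets a carbon moving from oxygen to nitrogen beside a hydrogen moving from oxygen to carbon. As in 79 of 100 pairs of this kind, the reaction with a hydrogen among the atoms whose bonds form or break has the lower zero-point step; this share is counted over all pairs of the kind, and asks only which zero-point step is the lower. Stretches of bonds to hydrogen make up the modes above 2,500 cm-1; the second reaction's saddle point has one such stretch fewer than the reactant, that of the bond to hydrogen that breaks, and that stretch's zero-point energy comes off the barrier; the modes above 2,500 cm-1 put 5.4 kcal/mol between the two zero-point steps, and all other modes together take back 3.3 kcal/mol of it.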